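What the forecaster could see was limited to the structures, the bonds that change, the level, the medium and what was asked; of the calculation it saw no number. The reaction as drawn is `COCc1ccc([C:6]2=[CH:8][C:1](=[O:7])[C:4](=[O:5])[O:9]2)cc1>>COCc1ccc([C:6]([CH:8]=[C:1]=[O:7])=[O:9])cc1.[C-:4]#[O+:5]`.

The step drawn here, read from left to right, is a loss of carbon monoxide from a furan-2,3-dione to an alpha-oxoketene.

The starting molecule is built around a five-membered ring of O9, C4, C1, C8 and C6. C4 bears O5 and C1 bears O7, so the ring holds two adjacent carbonyl groups. O9 is joined to C4 and to C6, and C6 carries a benzene ring with a methoxymethyl group in the para position. Two bonds break, O9-C4 and C4-C1, and both end at C4, so C4 leaves the ring with O5 as carbon monoxide. C4-O5 rises to a triple bond, and in the remaining fragment O9-C6 rises to a double bond, C8-C6 drops to a single bond and C1-C8 rises to a double bond. C1 becomes the central carbon of the ketene. A forecast from these drawings would have to settle four items: the barrier, the length of each breaking bond at the transition state, and the position of the transition state along the path.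

The forecaster reasoned that C6 could begin to form its new carbonyl during the release of C4 by O9. It thought the aryl ring with its para ether substituent would stabilize that developing carbonyl by conjugation. The forecaster judged that C4-C1 would already be weakened by the repulsion of the two carbonyl dipoles. It reasoned that the cleavage of C4-C1 would lag because C1 would have to pass toward a linear ketene geometry. O9-C4 was therefore expected to be the bond stretched the further, and C4-C1 was expected to be clearly stretched but shorter. The forecaster argued that the stability of carbon monoxide would aid its partial departure. It pictured a transition state roughly midway along the path, with neither bond gone and the ketene not yet linear. The forecaster assumed that moderate heating would suffice for this step, and it reasoned that the entropy of fragmentation should lower the barrier only in part because the transition state would still be compact.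

The calculation locates a saddle point with a single imaginary frequency of 257i cm-1. Take the bond to the ring oxygen. The optimised structures have an O9-C4 distance of 1.39 Å at the reactant end of the path and an O9-C4 distance of 2.07 Å at the transition state. The forecast of 2.05 Å for O9-C4 is 0.02 Å shorter than the calculated value and counts as a hit. The other ring bond at C4 comes next. The path takes it from a C4-C1 distance of 1.56 Å at the reactant end of the path to a C4-C1 distance of 2.09 Å at the transition state. The forecast of 1.78 Å for C4-C1 is 0.31 Å shorter than the calculated value. Turning to the motion at the saddle point, of the stretching of the two breaking bonds in the imaginary mode, O9-C4 makes up 35%, and of the stretching of the two breaking bonds in the imaginary mode, C4-C1 makes up 65%.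

The height of the climb is the next question. The level is B3LYP-D3(BJ)/def2-SVP in the gas phase and the energies are given in free energy (low modes after Grimme, 1 atm), unless something else is named; a barrier is counted from the reactant at its lowest located minimum. Keeping the geometries and changing the treatment of the energy brings a barrier in free energy (low modes after Grimme, 1 atm) above the reactant at its lowest located minimum at B3LYP-D3(BJ)/def2-TZVP//B3LYP-D3(BJ)/def2-SVP in the gas phase that comes to 21.7 kcal/mol. Another functional in the same fashion gives a barrier in free energy (low modes after Grimme, 1 atm) above the reactant at its lowest located minimum at M06-2X/6-311+G(d,p)//B3LYP-D3(BJ)/def2-SVP in the gas phase that comes to 24.7 kcal/mol. A further entry is a barrier in free energy (low modes after Grimme, 1 atm) above the reactant at its lowest located minimum at M06-2X/6-31G(d)//B3LYP-D3(BJ)/def2-SVP in the gas phase that comes to 27.3 kcal/mol. The value that the comparison rests on is a barrier in free energy (low modes after Grimme, 1 atm) above the reactant at its lowest located minimum at B3LYP-D3(BJ)/def2-SVP in the gas phase that comes to 24.8 kcal/mol. The blind forecast of 31.0 kcal/mol for the barrier in free energy (low modes after Grimme, 1 atm) above the reactant at its lowest located minimum at B3LYP-D3(BJ)/def2-SVP in the gas phase lies 6.2 kcal/mol over the calculated value. For the two ends of the step, the calculation has a 6.8 kcal/mol reaction energy in free energy (low modes after Grimme, 1 atm) between the separate, relaxed molecules of the two sides at B3LYP-D3(BJ)/def2-SVP in the gas phase.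

There remains the look of the transition state. Bond orders are Wiberg bond orders in the IAO basis and charges are IAO charges. The charges pair C4 with a charge of 0.47 e at the reactant end of the path with C4 with a charge of 0.27 e at the transition state. For the ring oxygen the pair is O9 with a charge of -0.32 e at the reactant end of the path and O9 with a charge of -0.42 e at the transition state. The ketene carbon has C1 with a charge of 0.29 e at the reactant end of the path and C1 with a charge of 0.43 e at the transition state. Among the bonds, the bond order of O9-C4 at the transition state, 0.25, is smaller than that of C4-C1, 0.35. Elsewhere in the framework stand O9-C6 with a bond order of 1.55 at the transition state, C1-C8 with a bond order of 1.45 and C8-C6 with a bond order of 1.20. The two carbonyl units that remain have C4-O5 with a bond order of 2.39 and C1-O7 with a bond order of 1.95. Along the path the bonds change in one stage, with a synchronicity of 0.88 at the transition state. O9-C4 has made 75% of its change in bond order at the transition state, and C4-C1 has made 60% of its change in bond order. The two breaking bonds have made 68% of their change in bond order on average. The blind forecast that the transition state would be central does not hold: the transition state is late. B3LYP-D3(BJ)/def2-SVP puts this step's reaction energy too high: on the same geometries ωB97M-V/def2-TZVP gives -1.3 kcal/mol in free energy.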